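Reading the drawing: in `CCOC(=O)[C:5]([C:9](C)=[CH2:7])=[N+:8]=[N-:4]>>CCOC(=O)[C:5]1=[C:9](C)[CH2:7][N:4]=[N:8]1` the ethyl ester group sits on C5, a methyl group sits on C9, and C7 is a methylene end with two hydrogens. As drawn, from left to right, this step is a 1,5-electrocyclisation of a vinyldiazo compound to a 3H-pyrazole. Left side, for my notes: an open chain, neutral overall, with a formal plus on N8 and a formal minus on N4. C5 has three partners: the ester carbon, C9 and N8. C9 has its double bond to C7. N8 stands between C5 and N4, and N4 is the terminal atom, with no other partner. Right side: a neutral molecule with one ring of five atoms and no formal charges. Nothing enters or leaves, and the two sides are isomers. The new bond is C7-N4, joining the methylene end to the terminal nitrogen and closing the ring. No atom pair loses its bond outright. C7-C9 drops to a single bond. C9-C5 rises to a double bond. The diazo carbon's double bond to its nitrogen is drawn single on the right. A reaction energy is the difference between the reactant and the product, each at its lowest located minimum; only the level of the energy changes: the geometries are those of B3LYP-D3(BJ)/def2-SVP; the comparison is of electronic energies in the gas phase. From B3LYP/def2-SVP to B3LYP-D3(BJ)/def2-SVP this step's reaction energy goes from -4.0 kcal/mol to -3.6 kcal/mol; that is a shift of +0.4 kcal/mol. In this class, with 97 steps counted, shifts run from 0.0 kcal/mol to +0.7 kcal/mol in eight cases of ten, with a median of +0.4 kcal/mol; this step, one of those counted, lies inside that span. With a further step of this class in hand, add 0.4 kcal/mol to the value at B3LYP/def2-SVP, and the result estimates its reaction energy at B3LYP-D3(BJ)/def2-SVP; the margin is 0.4 kcal/mol, that span's farthest reach from its median; the margin is on the shift between the two levels alone, not on how accurate either level is. On this step -4.0 kcal/mol plus 0.4 kcal/mol gives -3.6 kcal/mol, which is the value computed at B3LYP-D3(BJ)/def2-SVP to the tenth.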